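Three substituents sit on the reacting atoms of `Cl[C:3]#[N+:6][O-:5].COC(=O)[C:2]#[C:8]C(F)(F)F>>COC(=O)[c:2]1[o:5][n:6][c:3](Cl)[c:8]1C(F)(F)F`: a chlorine atom on C3, a methyl ester group on C2 and a trifluoromethyl group on C8. The step drawn here, read from left to right, is a 1,3-dipolar cycloaddition of a nitrile oxide to an alkyne. The first reactant is a nitrile oxide whose carbon C3 bears the chlorine; its chain runs from C3 through N6 to O5, with a triple bond C3-N6, a formal positive charge on N6 and a formal negative charge on O5. The second reactant is an alkyne with the triple bond C8-C2, and each of its two carbons carries a substituent. The product is one neutral molecule, an isoxazole, with a five-membered ring of C2, O5, N6, C3 and C8. Two bonds are new on the product side: C3-C8 joins the nitrile oxide carbon to the alkyne carbon with the trifluoromethyl group, and O5-C2 joins the oxygen to the alkyne carbon with the ester group. No bond is gone outright. C3-N6, drawn triple in the reactant, is drawn double in the ring, and C8-C2 is likewise drawn triple in the reactant and double in the ring.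

The geometries come from B3LYP-D3(BJ)/def2-SVP and stay the same at both levels; a reaction energy is the difference between the separate, relaxed molecules of the two sides; the energies are electronic, in the gas phase. At M06-2X/def2-TZVP this step's reaction energy is -92.2 kcal/mol; at ωB97M-V/def2-TZVP it is -97.0 kcal/mol; the shift is -4.8 kcal/mol. In this class, with 231 steps counted, the median shift is -4.8 kcal/mol, with eight of ten between -5.4 kcal/mol and -3.9 kcal/mol; this step, one of those counted, lies inside that span. On a further step of the class, its reaction energy at M06-2X/def2-TZVP less 4.8 kcal/mol stands for the one at ωB97M-V/def2-TZVP, allowing 0.9 kcal/mol (how far the span above reaches from its median); the margin is on the shift between the two levels alone, not on how accurate either level is. On this step -92.2 kcal/mol less 4.8 kcal/mol gives -97.0 kcal/mol, which is the value computed at ωB97M-V/def2-TZVP to the tenth.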